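`CC(C)/[CH:7]=[CH:9]/[O:3][CH2:5]/[CH:8]=[CH:2]\C`

Two bonds carry the step: C7-C2 forms and O3-C5 breaks. The starting molecule is `CC(C)/[CH:7]=[CH:9]/[O:3][CH2:5]/[CH:8]=[CH:2]\C`, an ether in which O3 links the vinyl carbon C9 to the methylene carbon C5.

What happens to the four bonds in between? C9-O3 rises to a double bond and C5-C8 rises to a double bond. C7-C9 drops to a single bond and C8-C2 drops to a single bond. The outcome is the aldehyde `CC(C)[C@H:7]([C@H:2](C)[CH:8]=[CH2:5])[CH:9]=[O:3]`, with an isopropyl group on C7, a methyl group on C2 and a terminal alkene at C8 and C5.

What shape do the reacting atoms take at the saddle point? C7, C9, O3, C5, C8 and C2 make up a ring of six atoms there, and the located structure is a chair. C7 and C2 both end as stereocentres in the product as drawn.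

Where do the geometries come from? The saddle point and the minima on both sides were optimised at B3LYP-D3(BJ)/def2-SVP in the gas phase. The other levels are single points on those structures.

How are the energies counted? The convention comes before any value: barriers are counted from the reactant at its lowest located minimum; unless something else is named they are given in electronic energy, in the gas phase, at B3LYP-D3(BJ)/def2-SVP.

How high is the barrier at the level of the geometries, and what does each further level give for the same saddle point? In the calculation, the barrier in electronic energy above the reactant at its lowest located minimum in the gas phase, always with the saddle point and the minima on both sides as optimised at B3LYP-D3(BJ)/def2-SVP, comes to 27.1 kcal/mol at B3LYP-D3(BJ)/def2-SVP, 31.5 kcal/mol at B3LYP/6-31G(d), 32.2 kcal/mol at M06-2X/6-311+G(d,p) and 32.7 kcal/mol at ωB97M-V/def2-TZVP.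

What energy separates the two sides of the step? The level of the geometries yields a -14.3 kcal/mol reaction energy in electronic energy between the separate, relaxed molecules of the two sides at B3LYP-D3(BJ)/def2-SVP in the gas phase. Next in the sequence of levels stands a -9.9 kcal/mol reaction energy in electronic energy between the separate, relaxed molecules of the two sides at B3LYP/6-31G(d)//B3LYP-D3(BJ)/def2-SVP in the gas phase. The third level returns a -15.5 kcal/mol reaction energy in electronic energy between the separate, relaxed molecules of the two sides at M06-2X/6-311+G(d,p)//B3LYP-D3(BJ)/def2-SVP in the gas phase. The fourth has a -15.9 kcal/mol reaction energy in electronic energy between the separate, relaxed molecules of the two sides at ωB97M-V/def2-TZVP//B3LYP-D3(BJ)/def2-SVP in the gas phase.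

By how much does the barrier of each single-point level differ from that of the geometries' own level? For the level that comes second in the sequence, set against B3LYP-D3(BJ)/def2-SVP, B3LYP/6-31G(d)//B3LYP-D3(BJ)/def2-SVP raises the barrier, counted from the reactant at its lowest located minimum, by 4.5 kcal/mol, both in electronic energy in the gas phase. For the third, set against B3LYP-D3(BJ)/def2-SVP, M06-2X/6-311+G(d,p)//B3LYP-D3(BJ)/def2-SVP raises the barrier, counted from the reactant at its lowest located minimum, by 5.1 kcal/mol, both in electronic energy in the gas phase. For the fourth, set against B3LYP-D3(BJ)/def2-SVP, ωB97M-V/def2-TZVP//B3LYP-D3(BJ)/def2-SVP raises the barrier, counted from the reactant at its lowest located minimum, by 5.7 kcal/mol, both in electronic energy in the gas phase.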